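The diene `Cl[C:8]([CH:4]=[CH2:3])=[CH2:9]` carries a chloro group on C8, and the imine `C/[N:6]=[CH:1]/C1OCCO1` has a dioxolane ring on C1 and a methyl group on N6. These two molecules combine in `Cl[C:8]([CH:4]=[CH2:3])=[CH2:9].C/[N:6]=[CH:1]/C1OCCO1>>C[N:6]1[CH2:3][CH:4]=[C:8](Cl)[CH2:9][C@H:1]1C1OCCO1`. C9-C1 and C3-N6 form, and a six-membered ring closes. As drawn, C8-C4 rises to a double bond, while C9-C8 and C4-C3 each drop to a single bond and C1-N6 drops to a single bond. The trifluoromethyl member pairs the same imine with the diene `FC(F)(F)[C:8]([CH:4]=[CH2:3])=[CH2:9]`. The one change is the group on C8, an atom that forms no new bond itself and stands next to C9, which bonds to C1.

The forecaster reasoned that the diene would supply the electrons and that C9 would reach C1 while C3-N6 lagged behind. Allyl-like positive character should then build up across C8, C4 and C3. The forecaster argued that the chloro group would feed back through its lone pairs and would tolerate that charge on C8. The trifluoromethyl group should only withdraw, and it should destabilise that charge and lower the occupied orbital of the diene. The forecaster concluded that the chloro member would have the lower barrier, and it guessed a figure for the gap.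

Unless the sentence names something else, read every energy as electronic energy at ωB97M-V/def2-TZVP on geometries from B3LYP-D3(BJ)/def2-SVP in the gas phase and every barrier as measured from the separated molecules. The blind forecast that the chloro member would have the lower barrier does not hold: the barrier in electronic energy above the separated molecules at ωB97M-V/def2-TZVP//B3LYP-D3(BJ)/def2-SVP in the gas phase for the trifluoromethyl member, 19.0 kcal/mol, is lower than that for the chloro member, 20.3 kcal/mol. On the size of the gap, the blind forecast of 3.5 kcal/mol for the gap by which the chloro member would lie below the other, both barriers taken in electronic energy above the separated molecules at ωB97M-V/def2-TZVP//B3LYP-D3(BJ)/def2-SVP in the gas phase, came out 4.8 kcal/mol too large. Between the two members, the barrier in electronic energy above the separated molecules at ωB97M-V/def2-TZVP//B3LYP-D3(BJ)/def2-SVP in the gas phase of the trifluoromethyl member lies 1.3 kcal/mol below that of the chloro member.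

At the transition state of each member the reacting atoms form a ring of six atoms, and the shape is exo. Bond orders are Wiberg bond orders in the IAO basis, at B3LYP-D3(BJ)/def2-SVP. Attention goes to C9-C1, at the carbon next to C8, and then to C3-N6. How far has each of them come in the two members? The two members are about the same in the mean share of their change in bond order that the two forming bonds have made, the share of its change in bond order that C9-C1 has made, the share of its change in bond order that C3-N6 has made and the synchronicity, all at the transition state. As for the position on the path, the transition state is early in both members.

The step ends in `CN1CC=C(Cl)C[C@H]1C1OCCO1` for the chloro member and in `CN1CC=C(C(F)(F)F)C[C@H]1C1OCCO1` for the trifluoromethyl member. For these two endpoints, the reaction energy in electronic energy between the separate, relaxed molecules of the two sides at ωB97M-V/def2-TZVP//B3LYP-D3(BJ)/def2-SVP in the gas phase for the trifluoromethyl member, -39.4 kcal/mol, is lower than that for the chloro member, -37.0 kcal/mol. Last comes the geometry's own level, where the barrier in electronic energy above the separated molecules at B3LYP-D3(BJ)/def2-SVP in the gas phase for the trifluoromethyl member, 10.1 kcal/mol, is lower than that for the chloro member, 12.0 kcal/mol.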